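`CC(C)[NH:5][CH2:3][CH3:7]`

Your bonds for today are C7-H3, C3-H3, C3-C7 and C3-N5, and here they stand in the reaction: `CC(C)[NH:5][CH2:3][CH3:7]>>[H]/[C-:3]=[NH+:5]/C(C)C.[CH4:7]`. The steps classed with this one are steps that start from one molecule, taken from two public data sets and computed anew; they share one pattern of bonds with it: a carbon-hydrogen bond forms, a carbon-carbon bond breaks, a carbon-hydrogen bond breaks and a carbon-nitrogen single bond becomes a double bond. The sorting looks at the changing bonds and at which of them share an atom, at nothing beyond in the molecule; the members hold up to 10 non-hydrogen atoms.

What do you have at the start? The reactant `[CH3:7][CH2:3][NH:5]C(C)C` is a secondary amine. N5 carries a hydrogen, an isopropyl group and an ethyl group. Within that ethyl group, C3 is the methylene carbon bonded to N5, and C7 is the methyl carbon. C3 bears two hydrogens, one of them H3, and C7 bears three.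

What has to happen? H3 passes from C3 to C7: C3-H3 breaks and C7-H3 forms. C3-C7 breaks as well, which takes C7 away from the amine. Where does C7 end up? With H3 on it, C7 carries four hydrogens, and that molecule is methane, `C`. And the other product? It is `[H]/[C-:3]=[NH+:5]/C(C)C`, in which C3-N5 rises to a double bond. C3 now bears one hydrogen and a formal negative charge, and N5 bears a formal positive charge. What about the saddle point? There, three of the four named atoms form a ring, and the other labelled atom lies outside it.

Measured from the minimum at the reactant end of the path, the two barriers share one level, B3LYP-D3(BJ)/def2-SVP in the gas phase, which also gave geometries and harmonic frequencies; in this class one molecule passes through the saddle point. No vibration is ever at rest; what all of them keep at absolute zero is the zero-point energy, and its change enters the barrier. This step's barrier goes from 73.4 kcal/mol in electronic energy to 68.3 kcal/mol with zero-point energy: by -5.1 kcal/mol. -5.0 kcal/mol is the median correction over 89 of the class's steps, and -5.6 kcal/mol to -4.2 kcal/mol holds four in five of them; the step told here lies inside that range. With only the electronic barrier of a further step in hand: take off 5.0 kcal/mol, keep 0.8 kcal/mol as margin; at least four of five counted steps lay inside. Checked on this step itself: 68.4 kcal/mol from the rule, 68.3 kcal/mol from the calculation, a distance of 0.1 kcal/mol, inside the margin.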